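Exam question: in `FC(F)(F)[C:9]1=[C:4](c2ccc(Br)cc2)[C@H:7]2CC[C@@H:1]1[C:6]2=[O:5]>>[O+:5]#[C-:6].FC(F)(F)[C:9]1=[CH:1]CC[CH:7]=[C:4]1c1ccc(Br)cc1`, read from left to right, which bonds have to be broken and made, and what is each molecule on the two sides?

The bonds C7-C6 and C1-C6 have to be broken, and the drawing makes no new bond between atoms that were unbonded. The step drawn here, read from left to right, is a cheletropic loss of carbon monoxide from a cyclic ketone to a diene.

The reactant, `[O:5]=[C:6]1[C@H:1]2CC[C@@H:7]1[C:4](c1ccc(Br)cc1)=[C:9]2C(F)(F)F`, is a bicyclic ketone built on a six-membered carbocycle. That ring holds C1, C9, C4, C7 and two methylene carbons bonded to each other. The carbonyl carbon C6 is bonded to both C1 and C7, and it carries O5 through a double bond. C1 and C7 each bear one hydrogen and one of the methylene carbons. C9 and C4 are joined by a double bond, with C9 bonded to C1 and C4 bonded to C7. C9 bears the trifluoromethyl group, and C4 bears a phenyl ring with bromine in the para position.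

On the product side, `[C-:6]#[O+:5]` is carbon monoxide, made up of C6 and O5. It is drawn with a triple bond, a positive formal charge on O5 and a negative formal charge on C6. The other product, `FC(F)(F)[C:9]1=[CH:1]CC[CH:7]=[C:4]1c1ccc(Br)cc1`, is a cyclohexadiene on the same six ring atoms. C7-C4 rises to a double bond, and C9-C1 rises to a double bond. C4-C9 drops to a single bond, and it links the two new double bonds. C1 and C7 each now have one hydrogen and two carbon neighbours.

Both levels are run on one set of geometries, from B3LYP-D3(BJ)/def2-SVP; each reaction energy is taken between the separate, relaxed molecules of the two sides; all energies are electronic energies in the gas phase. The reaction energy of this step is 12.6 kcal/mol at B3LYP-D3(BJ)/def2-SVP, 6.4 kcal/mol at B3LYP-D3(BJ)/def2-TZVP: a shift of -6.2 kcal/mol. In this class, with 454 steps counted, the same change of level shifts the reaction energy by -6.3 kcal/mol in the median, by -6.9 kcal/mol to -5.6 kcal/mol in eight of ten; among those counted, this step lies inside that span. Given a further step of the class, the estimate of the reaction energy at B3LYP-D3(BJ)/def2-TZVP is the value at B3LYP-D3(BJ)/def2-SVP less 6.3 kcal/mol, with a margin of 0.7 kcal/mol, that span's farthest reach from its median; that margin is on the change of level alone. For this step the rule yields 12.6 kcal/mol less 6.3 kcal/mol, that is 6.3 kcal/mol; the value computed at B3LYP-D3(BJ)/def2-TZVP is 6.4 kcal/mol; 0.1 kcal/mol apart, inside the margin.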